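`C[C:6](=[CH2:4])[C-:8](c1ccccc1)[N+:1](C)=[CH2:9]`

Note for later: the one bond to be made here is C9-C4, in `C[C:6](=[CH2:4])[C-:8](c1ccccc1)[N+:1](C)=[CH2:9]>>C[C:6]1=[C:8](c2ccccc2)[N:1](C)[CH2:9][CH2:4]1`. Convention for these notes: bond orders are Wiberg bond orders in the IAO basis. The drawing shows no bond that breaks. The drawn orders shift as well: N1-C9 drops to a single bond, C6-C4 drops to a single bond, and C8-C6 rises to a double bond.

Now the left side, atom by atom. C8 carries the phenyl ring and the formal negative charge, and it is bonded to both N1 and C6. N1 carries the formal positive charge and a methyl group, and it is double-bonded to the methylene carbon C9. C6 carries a methyl group and is double-bonded to the other methylene carbon, C4. So the open chain runs C9, N1, C8, C6, C4, with a methylene carbon at each end.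

On the right side the formal charges are gone. The ring drawn there is five-membered, with one nitrogen in it. Going round it: N1, C9, C4, C6, C8. C9 and C4 are methylene carbons on both sides of the arrow, now joined to each other. N1 is neutral with three single bonds, and the phenyl ring and both methyl groups keep their places.

The step drawn here, read from left to right, is a 1,5-electrocyclisation of a C-vinyl azomethine ylide.

For everything that comes next, unless the sentence names something else, read every energy as electronic energy at B3LYP-D3(BJ)/def2-SVP in the gas phase and every barrier as measured from the minimum at the reactant end of the path. The path has a single stage. The bond to follow is C9-C4.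

Where does the transition state lie? The transition state comes at 31% of the stretch of the path in which the bonds change. At that place the bond to read is C9-C4: the point at 31% of the stretch of the path in which the bonds change has an electronic energy at B3LYP-D3(BJ)/def2-SVP in the gas phase of 8.4 kcal/mol above the minimum at the reactant end of the path, with 2.46 Å for C9-C4 (bond order 0.40).

How high is the climb from the reactant end? The climb comes out as a barrier of 8.4 kcal/mol at B3LYP-D3(BJ)/def2-SVP in the gas phase, in electronic energy, above the minimum at the reactant end of the path. Beside it stands a barrier of 8.4 kcal/mol at ωB97M-V/def2-TZVP//B3LYP-D3(BJ)/def2-SVP in the gas phase, in electronic energy, above the minimum at the reactant end of the path.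

How far has C9-C4 come at the saddle point? At the transition state the forming bond stands at 29% of its change in bond order; under 40% counts as early and over 60% as late, so it is early; the per cent of the stretch measures something else, the place on the way.

Where along the stretch is C9-C4 half changed? C9-C4 is half changed at 46% of the stretch of the path in which the bonds change.

Reading C9-C4 once more, the point at 99% of the stretch of the path in which the bonds change has an electronic energy at B3LYP-D3(BJ)/def2-SVP in the gas phase of 30.3 kcal/mol below the minimum at the reactant end of the path, with 1.69 Å for C9-C4 (bond order 0.96).

The path goes on beyond the point at 99% of that stretch: the energy there is still 16.0 kcal/mol above the minimum at the product end of the path. The step has a reaction energy of -46.3 kcal/mol at B3LYP-D3(BJ)/def2-SVP in the gas phase, in electronic energy, between the minima at the two ends of the path.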